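A: The forecaster could see the two structures, the bonds that change, the level and the medium. It could see no energy, no distance and no bond order from the calculation.
B: Then show me what it had.
A: The step is `CN[CH:4](C[CH:9]=[O:3])[OH:5]>>CN[C:4](C[CH2:9][OH:3])=[O:5]`. C4 carries the hydroxyl group with O5, the hydrogen H4 and the methylamino nitrogen, and a methylene group links it to the aldehyde carbon C9.
B: Which bonds have to change?
A: C4-H4 and O5-H5 break, while C9-H4 and O3-H5 form. C4-O5 rises to a double bond and C9-O3 drops to a single bond. The product carries an amide at C4 and a primary alcohol at C9. The reacting atoms C4, H4, C9, O3, H5 and O5 form a ring of six atoms.
B: What did the forecaster make of H4 and H5?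
A: The forecaster reasoned that the nitrogen lone pair and O5 should push density into C4. It expected H4 to go over to C9 as a hydride, and it expected H5 to shift to O3 as a proton.
B: How high did it think that climb would be?
A: The forecaster judged that the donor groups on C4 should bring the barrier toward the lower end of what metal-free double transfers through such rings cost. It expected the strongly downhill overall change to push the same way.
B: And the look of the saddle point?
A: The forecaster concluded that a strongly downhill step should have an early transition state, with the saddle on the reactant side.
B: Bond by bond?
A: The forecaster expected C4-H4 to be plainly stretched because a hydride passing between two carbons should need a fairly long reach even early on. It expected O5-H5 to be only slightly elongated because a proton should need just a short move between two oxygens already near each other.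
B: Now the calculation. How far down does the path go?
A: Energies are given in electronic energy at ωB97M-V/def2-TZVP//B3LYP-D3(BJ)/def2-SVP in the gas phase, unless something else is named, and a barrier is counted from the minimum at the reactant end of the path. The step comes with a -22.9 kcal/mol reaction energy in electronic energy between the minima at the two ends of the path at ωB97M-V/def2-TZVP//B3LYP-D3(BJ)/def2-SVP in the gas phase.
B: And how high is the climb?
A: Keeping the structures of the saddle point and of the minima on both sides as B3LYP-D3(BJ)/def2-SVP gave them, the barrier in electronic energy above the minimum at the reactant end of the path in the gas phase is 41.2 kcal/mol at B3LYP-D3(BJ)/def2-SVP, 47.0 kcal/mol at M06-2X/def2-TZVP and 46.6 kcal/mol at ωB97M-V/def2-TZVP. The blind forecast of 28.0 kcal/mol for the barrier in electronic energy above the minimum at the reactant end of the path at ωB97M-V/def2-TZVP//B3LYP-D3(BJ)/def2-SVP in the gas phase was 18.6 kcal/mol too low.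
B: Where does C4-H4 stand?
A: The optimised structures have a C4-H4 distance of 1.12 Å at the reactant end of the path and a C4-H4 distance of 1.62 Å at the transition state. The forecast of 1.30 Å for C4-H4 was 0.32 Å too short.
B: And O5-H5?
A: Here the path gives an O5-H5 distance of 0.97 Å at the reactant end of the path and an O5-H5 distance of 1.03 Å at the transition state. The forecast of 1.10 Å for O5-H5 was 0.07 Å too long, which counts as a hit.
B: What of the two bonds being made?
A: On the way to the alcohol end the path passes through a C9-H4 distance of 1.54 Å and ends with a C9-H4 distance of 1.11 Å at the product end of the path. At O3 it passes through an O3-H5 distance of 1.59 Å at the transition state and ends with an O3-H5 distance of 0.98 Å at the product end of the path.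
B: How far has each bond come by bond order?
A: The bond orders are of Wiberg's kind, in the IAO basis and the charges are IAO charges, at B3LYP-D3(BJ)/def2-SVP. The bond order of C4-H4 at the transition state, 0.36, is smaller than that of O5-H5, 0.67. The bond order of O3-H5 at the transition state, 0.18, is smaller than that of C9-H4, 0.41.
B: As a share of the whole change?
A: C4-H4 has covered 61% of the way to its product bond order at the transition state, and C9-H4 has covered 44% of the way to its product bond order. O5-H5 has covered 20% of the way to its product bond order, and O3-H5 has covered 18% of the way to its product bond order.
B: And the sequence along the path?
A: Along the path O5-H5 lags behind C4-H4, and along the path O3-H5 and O5-H5 change together.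
B: Over all four bonds?
A: The four forming and breaking bonds have made 36% of their change in bond order on average at the transition state. The blind forecast that the transition state would be early holds: the saddle point is early.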